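The groups on the reacting atoms can be read off the reaction as drawn: `O=[N+]([O-])c1ccc([C:3]2=[CH:2][C:5](=O)[C@H:6]2Cl)cc1>>O=[N+]([O-])c1ccc(/[C:3]([CH:2]=[C:5]=O)=[CH:6]\Cl)cc1`. The step drawn here, read from left to right, is an electrocyclic ring opening of a cyclobutenone to a vinylketene.

What does the reactant carry, atom by atom? The reactant `O=[C:5]1[CH:2]=[C:3](c2ccc([N+](=O)[O-])cc2)[C@@H:6]1Cl` has a four-membered ring made of C3, C2, C5 and C6. C5 is the carbonyl carbon of that ring, and its oxygen stands outside the ring. C2 carries one hydrogen and is joined to C3 by the ring's double bond. C3 carries the aryl group, a phenyl ring with a nitro group para to C3. C6 is the saturated ring carbon: it carries a chlorine and a hydrogen, and it is a stereocentre as drawn. The aryl group and the chlorine therefore sit on neighbouring ring atoms, and the carbonyl carbon C5 is bonded to C6 on one side and to C2 on the other.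

Which bond is lost? C5-C6 breaks, the ring bond between the carbonyl carbon and the carbon that bears the chlorine. This is the one bond that breaks, and no new bond forms. The other three ring bonds remain, so the four ring atoms become an open chain running C6, C3, C2, C5.

What becomes of those three remaining bonds? C5-C2 rises to a double bond. C3-C6 rises to a double bond. C2-C3 drops to a single bond. The carbonyl oxygen remains on C5, which now has double bonds to two neighbours, the oxygen and C2: this is the ketene end of the product.

What does the product carry? In `O=[C:5]=[CH:2]/[C:3](=[CH:6]/Cl)c1ccc([N+](=O)[O-])cc1`, C3 is the branch point of the chain. It bears the aryl group with its nitro group, a single bond to C2 and a double bond to C6. C6 is now an alkene carbon that still carries the chlorine and the hydrogen, and its stereocentre is gone. C2 still carries its one hydrogen and links C3 to the ketene carbon C5. Every substituent therefore remains on the atom that bore it in the reactant: the aryl group on C3, the chlorine on C6, the oxygen on C5.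

Energies are electronic, at B3LYP-D3(BJ)/def2-SVP in the gas phase, counted from the minimum at the reactant end of the path; how far a bond has come means the share made of its change in Wiberg bond order between the path's two ends. 23.0 kcal/mol up to the saddle point, +1.3 kcal/mol from end to end of the path. The saddle point has C5-C6 at 2.10 Å (bond order 0.40). At the saddle point the breaking bond has come 59% of its way; its class, 632 steps computed alike, has a median of 59%, with eight of ten from 56% to 63%: this step lies inside that span. Halved at the median of their reaction energies, -1.5 kcal/mol, these steps show a median of 58% at the saddle points of the half with the lower reaction energies and of 60% in the other half: in this class the bonds have come less far at the saddle points of the steps with the lower reaction energies; this step is of the half with the higher reaction energies. Beside two other classes computed alike, from the most downhill on, each with its median reaction energy and the median of how far the bonds have come at its saddle points: a retro-Diels-Alder loss of dinitrogen from the bicyclic adduct of an azine and an alkene, 196 steps: -35.2 kcal/mol, 39%; a [3,3]-sigmatropic rearrangement of an allylic cyanate or thiocyanate to an isocyanate or isothiocyanate, 162 steps: -29.8 kcal/mol, 38%; this step's class, 632 steps: -1.5 kcal/mol, 59%. In this step's class the bonds have come within 4 points of the class's median in eight of ten or more of the steps: so much to allow for on a next step of the class; less far the lower that next step's reaction energy.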